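The first thing I look at is what sits on the reacting atoms in `C/[CH:4]=[CH:7]/[CH:8]=[CH:2]/Cl.Fc1cc(F)cc([CH:6]=[O:5])c1>>C[C@H:4]1[CH:7]=[CH:8][C@@H:2](Cl)[C@@H:6](c2cc(F)cc(F)c2)[O:5]1`. The open chain runs C2, C8, C7, C4, with a chlorine on C2 at one end and a methyl group on C4 at the other. In the aldehyde, C6 carries the ring with its two fluorines, and O5 is the carbonyl oxygen.

As drawn, from left to right, this step is a hetero-Diels-Alder reaction of a diene with a heterodienophile.

Two bonds form, C2-C6 and C4-O5. C8-C7 rises to a double bond, while C2-C8, C7-C4 and C6-O5 each drop to a single bond. The new ring in the product has six atoms, O5 among them. The path in hand is the endo one.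

The forecaster reasoned that the two fluorines would pull electron density from the ring and thereby from C6, which should lower the barrier a little. It judged that this partner would count as weakly activated and that the step would have no catalyst. The forecaster reasoned that a carbonyl pi bond would be a strong and reluctant partner, so the climb should be hard. On the energy of the whole step, the forecaster reasoned that the step should run downhill and that the strong carbonyl pi bond would make it less so than an all-carbon case. It expected the lost conjugation between the aldehyde and the aryl ring to trim that further.

Now to the calculation. The setting, unless another is named: electronic energy, ωB97M-V/def2-TZVP//B3LYP-D3(BJ)/def2-SVP, the gas phase, with a barrier measured from the separated molecules.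

This step has a 20.5 kcal/mol barrier at ωB97M-V/def2-TZVP//B3LYP-D3(BJ)/def2-SVP in the gas phase, in electronic energy, above the separated molecules. The blind forecast of 32.0 kcal/mol for the barrier in electronic energy above the separated molecules at ωB97M-V/def2-TZVP//B3LYP-D3(BJ)/def2-SVP in the gas phase turned out 11.5 kcal/mol too high.

What does a swap of method do to that figure, with the structures kept? On the geometries optimised at B3LYP-D3(BJ)/def2-SVP, the saddle point's and those of the minima on both sides, the barrier in electronic energy above the separated molecules in the gas phase comes to 15.4 kcal/mol at B3LYP-D3(BJ)/def2-SVP, 18.4 kcal/mol at M06-2X/6-311+G(d,p), 20.9 kcal/mol at M06-2X/def2-TZVP and 20.5 kcal/mol at ωB97M-V/def2-TZVP. Two of those gaps are worth writing down. Set against B3LYP-D3(BJ)/def2-SVP, M06-2X/6-311+G(d,p)//B3LYP-D3(BJ)/def2-SVP raises the barrier, counted from the separated molecules, by 3.0 kcal/mol; both barriers are in electronic energy in the gas phase. Likewise, set against B3LYP-D3(BJ)/def2-SVP, M06-2X/def2-TZVP//B3LYP-D3(BJ)/def2-SVP raises the barrier, counted from the separated molecules, by 5.5 kcal/mol; both barriers are in electronic energy in the gas phase.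

That leaves where the step leads. The step ends with a reaction energy of -15.4 kcal/mol at ωB97M-V/def2-TZVP//B3LYP-D3(BJ)/def2-SVP in the gas phase, in electronic energy, between the minima at the two ends of the path. The geometry's own method has a reaction energy of -10.8 kcal/mol at B3LYP-D3(BJ)/def2-SVP in the gas phase, in electronic energy, between the minima at the two ends of the path. The same step shows a reaction energy of -26.3 kcal/mol at ωB97M-V/def2-TZVP//B3LYP-D3(BJ)/def2-SVP in the gas phase, in electronic energy, between the separate, relaxed molecules of the two sides. The blind forecast of -16.0 kcal/mol for the reaction energy in electronic energy between the separate, relaxed molecules of the two sides at ωB97M-V/def2-TZVP//B3LYP-D3(BJ)/def2-SVP in the gas phase turned out 10.3 kcal/mol too high.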